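Student: Which bonds are made and which are broken in `C[C:1]1=[C:5](C)[CH2:7][S:6](=O)(=O)[CH2:2]1>>C[C:1]([C:5](C)=[CH2:7])=[CH2:2].O=[S:6]=O`?

Tutor: The bonds that break are C7-S6 and C2-S6. The step drawn here, read from left to right, is a cheletropic loss of sulfur dioxide from a 3-sulfolene to a diene. On the left stands one molecule, a five-membered ring of S6, C7, C5, C1 and C2. S6 carries two oxygens, each by a double bond, and is joined to the two methylene carbons C7 and C2. C5 and C1 are joined by the ring's double bond, and each of them bears a methyl group. On the right stand two molecules. One is sulfur dioxide, which is S6 with its two oxygens. The other is an open chain of four carbons in the order C7, C5, C1, C2, with C7 and C2 as its ends. C7-C5 rises to a double bond, and C1-C2 rises to a double bond. C5-C1 drops to a single bond.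

A reaction energy is the difference between the separate, relaxed molecules of the two sides; all energies are electronic energies in the gas phase; both levels are run on one set of geometries, from B3LYP-D3(BJ)/def2-SVP. This step's reaction energy is 9.8 kcal/mol at B3LYP-D3(BJ)/def2-SVP and 15.1 kcal/mol at B3LYP-D3(BJ)/def2-TZVP; that is a shift of +5.3 kcal/mol. Within the class, over 493 counted steps, the median shift is +4.1 kcal/mol and eight of ten fall between +2.3 kcal/mol and +5.6 kcal/mol; this step, one of those counted, lies inside that span. With a further step of this class in hand, its reaction energy at B3LYP-D3(BJ)/def2-SVP plus 4.1 kcal/mol stands for the one at B3LYP-D3(BJ)/def2-TZVP, allowing 1.8 kcal/mol, as far as that span reaches from the median; such a margin covers the move from one level to the other and says nothing of the error left at the second. On this step: 9.8 kcal/mol plus 4.1 kcal/mol gives 13.9 kcal/mol, against 15.1 kcal/mol at B3LYP-D3(BJ)/def2-TZVP; 1.2 kcal/mol apart, inside the margin.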